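How far does the computed barrier of the step between the two molecules below differ from one level of theory to the next?

In `C1CC1[N+:8](=[CH2:2])[O-:9]` the nitrogen N8 bears a cyclopropyl ring and a formal positive charge; it is double-bonded to the methylene carbon C2 and single-bonded to O9, which bears a formal negative charge. In `CC[C:7](C)=[CH2:5]` the double bond joins the methylene end C5 to C7, and C7 bears a methyl group and an ethyl group. The step as drawn is `C1CC1[N+:8](=[CH2:2])[O-:9].CC[C:7](C)=[CH2:5]>>CC[C@:7]1(C)[O:9][N:8](C2CC2)[CH2:2][CH2:5]1`. Two bonds form, C2-C5 and O9-C7. C2-N8 drops to a single bond, and C5-C7 drops to a single bond. The product holds a five-membered ring of O9, N8, C2, C5 and C7, with the cyclopropyl ring still on N8 and the methyl and ethyl groups still on C7.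

As drawn, from left to right, this step is a 1,3-dipolar cycloaddition of a nitrone to an alkene.

The saddle point and the minima on both sides were optimised at B3LYP-D3(BJ)/def2-SVP. At the saddle point the reacting atoms form a ring of five atoms, with the endo shape. How high is the barrier on those structures, what reaction energy goes with it, and how far does each other level shift the barrier?

The setting, unless another is named: electronic energy, B3LYP-D3(BJ)/def2-SVP, the gas phase, with a barrier measured from the separated molecules. The calculation arrives at a barrier that comes to 10.9 kcal/mol in electronic energy above the separated molecules at B3LYP-D3(BJ)/def2-SVP in the gas phase. The whole step comes with a reaction energy that comes to -32.0 kcal/mol in electronic energy between the separate, relaxed molecules of the two sides at B3LYP-D3(BJ)/def2-SVP in the gas phase.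

Every other level is a single point on those same structures, taken one basis set and then one functional after another. The first single point, on a new basis set, yields a barrier that comes to 19.0 kcal/mol in electronic energy above the separated molecules at B3LYP/6-31G(d)//B3LYP-D3(BJ)/def2-SVP in the gas phase. In electronic energy in the gas phase, the change from B3LYP-D3(BJ)/def2-SVP to B3LYP/6-31G(d)//B3LYP-D3(BJ)/def2-SVP raises the barrier, counted from the separated molecules, by 8.1 kcal/mol. Beside that barrier stands a reaction energy that comes to -27.0 kcal/mol in electronic energy between the separate, relaxed molecules of the two sides at B3LYP/6-31G(d)//B3LYP-D3(BJ)/def2-SVP in the gas phase.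

The second single point uses that same basis set and yields a barrier that comes to 10.3 kcal/mol in electronic energy above the separated molecules at B3LYP-D3(BJ)/6-31G(d)//B3LYP-D3(BJ)/def2-SVP in the gas phase. In electronic energy in the gas phase, the change from B3LYP-D3(BJ)/def2-SVP to B3LYP-D3(BJ)/6-31G(d)//B3LYP-D3(BJ)/def2-SVP moves the barrier, counted from the separated molecules, by 0.6 kcal/mol: the two values count as about the same. For the whole step this single point has a reaction energy that comes to -33.9 kcal/mol in electronic energy between the separate, relaxed molecules of the two sides at B3LYP-D3(BJ)/6-31G(d)//B3LYP-D3(BJ)/def2-SVP in the gas phase.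

The remaining two single points return to the basis set of the geometry and change the functional. What does the third one give? It yields a barrier that comes to 10.4 kcal/mol in electronic energy above the separated molecules at PBE0-D3(BJ)/def2-SVP//B3LYP-D3(BJ)/def2-SVP in the gas phase. In electronic energy in the gas phase, the change from B3LYP-D3(BJ)/def2-SVP to PBE0-D3(BJ)/def2-SVP//B3LYP-D3(BJ)/def2-SVP moves the barrier, counted from the separated molecules, by 0.5 kcal/mol: the two values count as about the same. Its figure for the whole step is a reaction energy that comes to -39.1 kcal/mol in electronic energy between the separate, relaxed molecules of the two sides at PBE0-D3(BJ)/def2-SVP//B3LYP-D3(BJ)/def2-SVP in the gas phase.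

The fourth single point yields a barrier that comes to 13.2 kcal/mol in electronic energy above the separated molecules at ωB97X-D/def2-SVP//B3LYP-D3(BJ)/def2-SVP in the gas phase. In electronic energy in the gas phase, the change from B3LYP-D3(BJ)/def2-SVP to ωB97X-D/def2-SVP//B3LYP-D3(BJ)/def2-SVP raises the barrier, counted from the separated molecules, by 2.3 kcal/mol. The whole step here comes with a reaction energy that comes to -39.3 kcal/mol in electronic energy between the separate, relaxed molecules of the two sides at ωB97X-D/def2-SVP//B3LYP-D3(BJ)/def2-SVP in the gas phase.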